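`O=[C:7](O)[CH2:9][C:3](O)=[C:1](O)O`

A: The forecaster pictured the step as a shift of the carboxyl carbon across a three-carbon allyl frame. It reasoned that C7 would bridge both ends of that frame at once.

B: Let us set the structures down, so we know what is drawn. The reactant is `O=[C:7](O)[CH2:9][C:3](O)=[C:1](O)O` and the product is `O=[C:7](O)[C:1](O)(O)[C:3](O)=[CH2:9]`.

A: In the reactant the carboxyl carbon C7 sits on the methylene carbon C9. C9 is joined to C3, which bears one hydroxyl group. C3 is doubly bonded to C1, which bears two hydroxyl groups. In the product C7 sits on C1.

B: That gives the bond changes. C1-C7 forms. C9-C7 breaks. C9-C3 rises to a double bond. C1-C3 drops to a single bond. The reacting atoms C7, C9, C3 and C1 make a ring of four atoms at the transition state.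

A: The forecaster argued that a migrating carbon unable to invert would find a poor orbital match in such a shift. It expected a barrier above those of ordinary pericyclic steps.

B: Did it see anything that would ease the climb?

A: The forecaster thought that the two hydroxyl groups on C1 could support a polarised transition state. It reasoned that the carbonyl of the carboxyl group could take up charge. It expected this to soften the barrier without removing the cost of bridging three atoms with one carbon.

B: And where along the path did it put the saddle point?

A: The forecaster judged the reactant's doubly hydroxylated alkene end to be the less stable arrangement. It expected a product somewhat below the reactant, and it concluded that the transition state should be central.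

B: What of the two distances to C7?

A: The forecaster assumed bridging distances typical of a carbon migrating over a carbon framework. It expected the forming contact to be a little longer than the breaking one.

B: Now to the optimised geometry, starting with the new bond.

A: The saddle point has C1-C7 at 1.80 Å at the transition state, against C1-C7 at 1.55 Å at the product end of the path. On that distance, the blind forecast of 2.20 Å for C1-C7 at the transition state came out 0.40 Å too long.

B: Next the bond that is given up.

A: It starts with C9-C7 at 1.51 Å at the reactant end of the path and the saddle point shows C9-C7 at 1.81 Å at the transition state. The forecast of 2.05 Å for C9-C7 came out 0.24 Å too long.

B: How far have the two bonds come in their bond orders? State the convention.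

A: Here by bond order is meant the Wiberg bond order in the IAO basis, by charge the IAO charge. The calculation finds a bond order of 0.56 for C1-C7 at the transition state and a bond order of 0.58 for C9-C7. In terms of progress, C1-C7 has made 62% of its change in bond order, and C9-C7 has made 41% of its change in bond order.

B: And the two framework bonds?

A: The frame carries a bond order of 1.15 for C9-C3 and a bond order of 1.02 for C1-C3.

B: What is the mean for the bonds to C7?

A: On average the two forming and breaking bonds stand at 51% of their change in bond order. As to the place of the saddle point, the blind forecast that the transition state would be central holds: the saddle point is central.

B: How many stages does the path have?

A: The path runs in one stage.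

B: Then the energies. Give the convention before any value.

A: For what comes next, unless something else is named, an energy here is an electronic energy at B3LYP-D3(BJ)/def2-SVP in the gas phase, and a barrier is counted from the minimum at the reactant end of the path. The two minima are linked by a 2.7 kcal/mol reaction energy in electronic energy between the minima at the two ends of the path at B3LYP-D3(BJ)/def2-SVP in the gas phase.

B: How high is the climb?

A: The computed path has a barrier in electronic energy above the minimum at the reactant end of the path at B3LYP-D3(BJ)/def2-SVP in the gas phase that comes to 71.3 kcal/mol. For this height, the blind forecast of 48.0 kcal/mol for the barrier in electronic energy above the minimum at the reactant end of the path at B3LYP-D3(BJ)/def2-SVP in the gas phase came out 23.3 kcal/mol too low.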